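`C[CH2:1][C@@H:3](C(F)(F)F)[O:6][C:2](C)=[O:4]`

Which of H1-C1, C3-O6 and H1-O4 are made and which are broken in `C[CH2:1][C@@H:3](C(F)(F)F)[O:6][C:2](C)=[O:4]>>C/[CH:1]=[CH:3]\C(F)(F)F.C[C:2](=[O:6])[OH:4]`?

As drawn, from left to right, this step is an ester pyrolysis (syn elimination of an acid from a carboxylic or carbonic ester).

H1-O4 forms, and H1-C1 and C3-O6 break. The left side is one molecule, `C[CH2:1][C@H:3]([O:6][C:2](C)=[O:4])C(F)(F)F`, an acetate ester. Its ester oxygen O6 links C3 to the carbonyl carbon C2, and O4 is the carbonyl oxygen of C2. H1 is one of the two hydrogens on C1, a methylene carbon bonded to C3. C1 also carries a methyl group, C3 carries the trifluoromethyl group and one hydrogen, and C2 carries a methyl group; C3 is the stereocentre of the ester.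

The right side is two molecules. One is the alkene `C/[CH:1]=[CH:3]\C(F)(F)F`, in which C1-C3 rises to a double bond and the stereocentre at C3 is lost. Its methyl group and its trifluoromethyl group are drawn cis across that double bond. The other is acetic acid, `C[C:2](=[O:6])[OH:4]`, in which O6-C2 rises to a double bond and C2-O4 drops to a single bond. O4, bonded to H1, is now the hydroxyl oxygen of the acid, and O6 is its carbonyl oxygen.

The two reaction energies told here are taken between the separate, relaxed molecules of the two sides, as the product side's energy less the reactant side's; throughout this class one molecule becomes two; the level is B3LYP-D3(BJ)/def2-SVP in the gas phase, for geometries and harmonic frequencies too; each species counts as an ideal gas at 1 atm, 298.15 K. This step's reaction energy is 21.5 kcal/mol in electronic energy and 6.2 kcal/mol in free energy: a correction of -15.3 kcal/mol. -12.9 kcal/mol is the entropy term by itself: splitting one molecule into two trades vibration for translation and rotation; beside the entropy term stands -2.4 kcal/mol of zero-point energy and thermal enthalpy. Across all classes, over 8,144 computed steps in which one molecule becomes two (none larger than 24 non-hydrogen atoms), the median correction is -15.1 kcal/mol, four in five from -17.1 kcal/mol to -13.3 kcal/mol; where no class is known, take 15.1 kcal/mol off the electronic reaction energy and keep a margin of 2.0 kcal/mol. The margin is too narrow for some kinds of splitting, though, which take off about 18 kcal/mol. Narrowed to this class (226 counted steps) the median correction is -14.9 kcal/mol and four in five fall between -15.9 kcal/mol and -14.0 kcal/mol; the step told here stands inside that range. On a further step of the class the estimate of the reaction energy in free energy is its electronic reaction energy less 14.9 kcal/mol, give or take 1.0 kcal/mol (how far that range reaches from its median); a margin here is on the correction alone, not on the reaction energy's own accuracy. Worked on this step, the rule by the count of molecules gives 6.4 kcal/mol; computed: 6.2 kcal/mol; 0.2 kcal/mol apart, inside the count's margin of 2.0 kcal/mol. The class's rule on this step: 21.5 kcal/mol less 14.9 kcal/mol gives 6.6 kcal/mol, 0.4 kcal/mol from the computed 6.2 kcal/mol, inside the class's margin of 1.0 kcal/mol; here the coarser rule comes nearer.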